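`C[C@:5]1(c2cccc(Cl)c2)[CH2:1][CH:7]=[N:3]1`

A: One bond has to be broken, C1-C5, and the drawing shows no new bond between atoms that were unbonded. The drawing also has C7-N3 drop to a single bond, while N3-C5 rises to a double bond and C1-C7 rises to a double bond.

B: Put the structures in front of us.

A: The step as drawn is `C[C@:5]1(c2cccc(Cl)c2)[CH2:1][CH:7]=[N:3]1>>C/[C:5](c1cccc(Cl)c1)=[N:3]/[CH:7]=[CH2:1]`. As drawn, from left to right, this step is a four-electron ring opening of a 1-azetine.

B: What stands where in the reactant?

A: The reactant is a four-membered ring holding one nitrogen. C5 bears a methyl group and a chlorophenyl group, and it is drawn as a stereocentre. It is bonded to C1 and N3 inside the ring. C1 is a methylene carbon, and C7 carries one hydrogen and a double bond to N3.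

B: And the product?

A: An open chain. C5 is double-bonded to N3, N3 is single-bonded to C7, and C7 is double-bonded to the terminal carbon C1. C5 keeps its methyl and chlorophenyl groups.

B: What do we count the energies against?

A: Here the level is B3LYP-D3(BJ)/def2-SVP in the gas phase, energies are told in electronic energy and a barrier is measured from the minimum at the reactant end of the path, save where something else is named.

B: And how are the bonds counted?

A: Charges are IAO charges and bond orders are Wiberg bond orders in the IAO basis.

B: Then let us look at C1-C5.

A: In the calculation, once 27% of the stretch of the path in which the bonds change lies behind, the electronic energy at B3LYP-D3(BJ)/def2-SVP in the gas phase has come to 26.7 kcal/mol above the minimum at the reactant end of the path; C1-C5 measures 1.99 Å (bond order 0.76).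

B: Where does the transition state lie on the stretch in which C1-C5 changes?

A: The transition state is reached at 48% of the stretch of the path in which the bonds change.

B: How far has C1-C5 come at the transition state?

A: Early or late is judged here by the bond order: the breaking bond has come 50% of its way at the transition state (early under 40%, late over 60%), which makes it central; the place on the way, in per cent of the stretch, is a second measure.

B: At which point of the stretch is C1-C5 midway through its change?

A: C1-C5 reaches half of its change at 48% of the stretch of the path in which the bonds change.

B: How high is the transition state for breaking C1-C5?

A: The path carries a barrier of 33.0 kcal/mol in electronic energy above the minimum at the reactant end of the path at B3LYP-D3(BJ)/def2-SVP in the gas phase. Beside it stands a barrier of 37.6 kcal/mol in electronic energy above the minimum at the reactant end of the path at ωB97M-V/def2-TZVP//B3LYP-D3(BJ)/def2-SVP in the gas phase. The path has a single stage.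

B: Now C1-C5 beyond the transition state: where does it stand?

A: On the computed path, once 96% of the stretch of the path in which the bonds change lies behind, the electronic energy at B3LYP-D3(BJ)/def2-SVP in the gas phase has come to 15.8 kcal/mol above the minimum at the reactant end of the path; C1-C5 measures 2.56 Å (bond order 0.10). The point at 96% of that stretch is not the path's end: its energy stands 23.4 kcal/mol above the minimum at the product end of the path. The whole step has a -7.6 kcal/mol reaction energy in electronic energy between the minima at the two ends of the path at B3LYP-D3(BJ)/def2-SVP in the gas phase.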